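Start with the drawing and with what sits beside the reacting atoms: `c1ccc2NC(C[C@@H](c3[c:9]c(OC[CH:6]=[CH2:8])c(cc3)OC)c2c1)=O>>c12c([C@H](c3[c:9]4c(OC[CH:6][CH2:8]4)c(OC)cc3)CC(=O)N1)cccc2`. C9 is a ring carbon with an open valence. One of its neighbours carries the allyloxy group, and the other carries the ring amide substituent. C8 is the terminal methylene of the allyl group, and C6 is the internal alkene carbon. What has to change? C8-C9 forms, and C8-C6 becomes a single bond. The product carries the open valence on C6. In kind, the step is a six-membered ring closure by an aryl radical on an allyl group.

What can be anticipated from structures alone? The forecaster reasoned that a very reactive aryl radical would trade a pi bond for a sigma bond with a strong release of energy, so the transition state should be early with a long forming bond. It reasoned that the short tether would make it hard for the orbital at C9 to reach C8, and that freezing the rotations of the allyl chain would add to the free energy barrier. The forecaster expected the ring constraint to pull C9 and C8 a bit closer.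

How far apart are those two carbons at the saddle point? The transition state has C8-C9 of length 2.34 Å at the saddle. The forecast of 2.28 Å for C8-C9 was 0.06 Å too short. And what of the alkene bond? The computation gives C8-C6 at 1.32 Å at the path's start and C8-C6 measuring 1.34 Å at the transition state. What stands once the ring is closed? The optimised structure shows a C8-C9 distance of 1.51 Å at the product end of the path and C8-C6 measuring 1.49 Å at the product end.

An energy needs its terms stated: gas-phase free energy (298 K and 1 atm, Grimme's treatment of low modes) is meant, measured from the starting minimum. Behind the coordinates and energies stands the neural network potential OrbMol v2. How high, then, is the saddle point? The calculation yields a barrier that comes to 7.1 kcal/mol. The blind forecast of 8.5 kcal/mol for the barrier ended up 1.4 kcal/mol too high. One question remains, the balance of the step, and the answer is a -34.1 kcal/mol reaction energy from start to end of the path. The barrier is that of one starting conformer. The potential was built to copy ωB97M-V/def2-TZVPD.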